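`COC(OC)/[C:1](=[N:6]\C)[C:7](C)=[N+:5]=[N-:4]`

The bond to be made, N6-N4, and the bonds whose order changes, C1-C7, N6-C1, N5-C7 and N5-N4, carry their labels in `COC(OC)/[C:1](=[N:6]\C)[C:7](C)=[N+:5]=[N-:4]>>COC(OC)[c:1]1[n:6](C)[n:4][n:5][c:7]1C`. As drawn, from left to right, this step is a ring closure of an alpha-diazoimine to a 1,2,3-triazole.

The reactant, `C/[N:6]=[C:1](/[C:7](C)=[N+:5]=[N-:4])C(OC)OC`, is an open chain with five atoms that matter, running N4, N5, C7, C1, N6 in that order. At one end stands the diazo group: N4 is its terminal nitrogen and carries a formal negative charge, and N5, its neighbour, carries a formal positive charge. The group is attached at C7 and is drawn with double bonds along N4, N5 and C7. Besides the diazo group, C7 bears a methyl group. A single bond joins C7 to C1. C1 bears the dimethoxymethyl group, a carbon with two methoxy groups and one hydrogen, and is double-bonded to N6. This N6 is the imine nitrogen at the other end of the chain, and it bears a methyl group of its own. The two chain ends, N4 and N6, share no bond in the reactant.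

In the product, `COC(OC)[c:1]1[c:7](C)[n:5][n:4][n:6]1C`, the new bond N6-N4 closes a five-membered ring of N6, N4, N5, C7 and C1. N6-C1 and N5-C7 drop to single bonds, and C1-C7 rises to a double bond. N6 now bears three single bonds, to C1, to N4 and to its methyl group, and both formal charges are gone. Reactant and product hold the same atoms.

Both barriers are electronic energies in the gas phase, counted from the reactant at its lowest located minimum, on geometries from B3LYP-D3(BJ)/def2-SVP. 10.2 kcal/mol at M06-2X/def2-TZVP, 8.3 kcal/mol at ωB97M-V/def2-TZVP: this step's barrier moves by -1.9 kcal/mol between the two. Eight of ten of the 65 steps of its class computed alike show a move between -3.0 kcal/mol and -1.9 kcal/mol, with a median of -2.4 kcal/mol: this step lies at the upper edge of that span. A next step of this class computed alike: its barrier at M06-2X/def2-TZVP plus the class's median, give or take 0.6 kcal/mol, is what to expect at ωB97M-V/def2-TZVP: it held in eight of ten or more of these steps. On this step itself 10.2 kcal/mol with the median added gives 7.8 kcal/mol, 0.5 kcal/mol from the 8.3 kcal/mol at ωB97M-V/def2-TZVP: within that allowance; without the median added the miss is 1.9 kcal/mol; this step is itself among the 65 steps counted.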